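What happens to the bonds when carbon monoxide meets the formamide in `[C-:5]#[O+:1].C[NH:2][CH:4]=O>>C[NH:2][C:5](=[O:1])[CH:4]=O`, and what barrier does this step carry? In the formamide `C[NH:2][CH:4]=O`, nitrogen N2 carries a methyl group and a hydrogen, and next to it stands the formyl carbon C4, which bears a hydrogen and a doubly bonded oxygen. The partner, carbon monoxide `[C-:5]#[O+:1]`, has two atoms: C5, with a formal negative charge, is triple-bonded to O1, with a formal positive charge. Sorted by what happens to the bonds, this step stands with steps that start from two molecules, from a public data set, recomputed at one level, in which likewise a carbon-carbon bond forms, a carbon-nitrogen bond forms, a carbon-nitrogen bond breaks and a carbon-oxygen triple bond becomes a double bond. The sorting looks at the changing bonds and at which of them share an atom, at nothing beyond in the molecules; the members hold up to 10 non-hydrogen atoms. The bond under attack in the formamide is N2-C4, the amide bond, the single bond that joins the methylamino part to the formyl part. Carbon C5 enters this bond. Two bonds form at C5: C4-C5 to the formyl carbon and N2-C5 to the nitrogen. N2-C4 breaks in the same step, and C5-O1 drops to a double bond. At the saddle point, N2, C4 and C5 form a three-membered ring, and O1 lies outside it. In the product, C5 and O1 are neutral, and C5 is a carbonyl carbon standing between N2 and C4. N2 is now the nitrogen of a new amide group built on C5, and the formyl carbon C4 now bears C5 as its carbon neighbour, which places two carbonyl groups side by side. B3LYP-D3(BJ)/def2-SVP for energies, geometries and harmonic frequencies alike, ideal gases at 298.15 K and 1 atm each; in this class two molecules meet at the saddle point, and barriers count from the separated molecules. The Gibbs free energy of activation is the electronic barrier plus the changes in zero-point energy and thermal enthalpy, plus the entropy term, which is minus the temperature times the change in entropy. A correction of +10.5 kcal/mol leads from this step's barrier of 56.7 kcal/mol in electronic energy to 67.2 kcal/mol in free energy. By itself the entropy term is +11.1 kcal/mol: two molecules that moved freely are one unit at the saddle point, and that motion is now vibration. 66 of this class's steps give a median correction of +10.5 kcal/mol; their middle four fifths span +9.5 kcal/mol to +11.4 kcal/mol; the step told here lies inside that range. The rule to carry over: electronic barrier plus 10.5 kcal/mol gives the barrier in free energy, within 1.0 kcal/mol for at least four in five counted steps. Here: 67.2 kcal/mol by the sum, 67.2 kcal/mol by the calculation: 0.0 kcal/mol apart, inside the margin. With the geometries unchanged, a better level, ωB97M-V/def2-TZVP, gives this step an electronic barrier of 63.8 kcal/mol.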